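Notes to self on the fragmentation of `CC(C)(C)CC=O`, labelled `C[C:6](C)([CH3:7])[CH2:1][CH:8]=[O:3]`. Start with what sits where. C6 is a quaternary carbon: it carries two spectator methyl groups, the methyl carbon C7 with the hydrogen H7, and the methylene C1. C1 is joined to the aldehyde carbon C8, and C8 is doubly bonded to O3. Counting along O3, C8, C1, C6, C7, H7 gives six atoms, so H7 can reach O3 through a ring of six reacting atoms at the saddle point.

The products are `[CH2:7]=[C:6](C)C` and `[CH2:1]=[CH:8][OH:3]`. To get there, O3-H7 forms, C7-H7 breaks and C6-C1 breaks. In the drawn structures C6-C7 rises to a double bond, C1-C8 rises to a double bond, and C8-O3 drops to a single bond. Six bonds change in the same step, and one molecule becomes two.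

Questions for later reference. How high is the climb to this saddle point? How does the number move when other levels are applied as single points to the saddle point and the minima on both sides? What does the reaction energy come to at each of them?

Convention for everything below: the level is B3LYP-D3(BJ)/def2-SVP in the gas phase and the energies are given in electronic energy, unless something else is named; a barrier is counted from the minimum at the reactant end of the path.

At the geometry's own level the calculation gives a 53.1 kcal/mol barrier in electronic energy above the minimum at the reactant end of the path at B3LYP-D3(BJ)/def2-SVP in the gas phase. For the two ends of the path it gives a 26.1 kcal/mol reaction energy in electronic energy between the minima at the two ends of the path at B3LYP-D3(BJ)/def2-SVP in the gas phase.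

Next the level whose name differs by the missing correction term. Here the calculation gives a 53.7 kcal/mol barrier in electronic energy above the minimum at the reactant end of the path at B3LYP/def2-SVP//B3LYP-D3(BJ)/def2-SVP in the gas phase. As for the shift, in electronic energy in the gas phase, the change from B3LYP-D3(BJ)/def2-SVP to B3LYP/def2-SVP//B3LYP-D3(BJ)/def2-SVP moves the barrier, counted from the minimum at the reactant end of the path, by 0.6 kcal/mol, which counts as about the same. The ends of the path are separated by a 24.0 kcal/mol reaction energy in electronic energy between the minima at the two ends of the path at B3LYP/def2-SVP//B3LYP-D3(BJ)/def2-SVP in the gas phase.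

Then the third level. The calculation gives a 57.9 kcal/mol barrier in electronic energy above the minimum at the reactant end of the path at M06-2X/def2-TZVP//B3LYP-D3(BJ)/def2-SVP in the gas phase, along with a 24.9 kcal/mol reaction energy in electronic energy between the minima at the two ends of the path at M06-2X/def2-TZVP//B3LYP-D3(BJ)/def2-SVP in the gas phase. Against the geometry's own level, in electronic energy in the gas phase, the change from B3LYP-D3(BJ)/def2-SVP to M06-2X/def2-TZVP//B3LYP-D3(BJ)/def2-SVP raises the barrier, counted from the minimum at the reactant end of the path, by 4.8 kcal/mol.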